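Four bonds have to be made or broken in `C#[CH:6].[H]/N=[CH:7]/[NH2:1]>>N=[CH2:7].C#[C:6][NH2:1]`: C7-H6, N1-C6, C6-H6 and N1-C7. In this step a carbon-hydrogen bond forms, a carbon-nitrogen bond forms, a carbon-hydrogen bond breaks and a carbon-nitrogen bond breaks; the steps of its class, steps that start from two molecules, taken from a public data set and computed anew, all share this pattern of bonds between the same elements. Membership goes by the changing bonds and by which of them share an atom, not by what else the molecules bear; the largest member has 9 non-hydrogen atoms. Two small neutral molecules come in, and two small neutral molecules come out. Acetylene is two carbons joined by a triple bond, each with one hydrogen; the reacting end is C6, and its hydrogen is H6. Formamidine is built on one carbon, C7, which carries a hydrogen of its own, a double bond to a nitrogen bearing one hydrogen, and a single bond to the amino nitrogen N1, which bears two hydrogens. A synthetic chemist reads this as a swap of partners between the two molecules. The C6-H6 bond breaks and the C7-H6 bond forms, while the N1-C7 bond breaks and the N1-C6 bond forms. At the saddle point, C6, H6, C7 and N1 form a ring of four atoms. In the products, C7 bears two hydrogens beside its double bond to nitrogen, giving methanimine, and C6 bears the amino group on the end of the triple bond, giving ethynamine. Electronic energies in the gas phase, barriers from the separated molecules; both levels on geometries from B3LYP-D3(BJ)/def2-SVP. This step's barrier reads 85.0 kcal/mol at B3LYP-D3(BJ)/def2-SVP and 94.2 kcal/mol at ωB97M-V/def2-TZVP, a move by +9.2 kcal/mol. That move has a median of +6.6 kcal/mol in its class (60 steps computed alike) and runs from +4.9 kcal/mol to +11.8 kcal/mol in eight of ten: this step lies inside that span. What carries over to a next step computed alike is the barrier at B3LYP-D3(BJ)/def2-SVP plus the class's median, with an allowance of 5.2 kcal/mol, as an estimate of the barrier at ωB97M-V/def2-TZVP: the sum lay that near in eight of ten or more of the steps counted. This step itself: 85.0 kcal/mol at B3LYP-D3(BJ)/def2-SVP against 94.2 kcal/mol at ωB97M-V/def2-TZVP, 9.2 kcal/mol apart; with the median added 91.6 kcal/mol, 2.6 kcal/mol apart: within the allowance. This step is itself among the 60 steps counted.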